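The azide `COC(=O)C[N:7]=[N+:5]=[N-:3]` carries a methylene group on its nitrogen N7, and this methylene group bears the methyl ester group. N5 stands between N7 and N3 with a formal positive charge, and N3 at the end of the chain has a formal negative charge. The alkene `NC(=O)[CH:2]=[CH2:1]` has the amide group and one hydrogen on C2, while C1 is a terminal methylene carbon with two hydrogens. The product as drawn is `COC(=O)C[N:7]1[N:5]=[N:3][C@@H:2](C(N)=O)[CH2:1]1`. Two bonds form, N7-C1 and N3-C2, and a ring of five atoms closes through N7, N5, N3, C2 and C1. The drawing pairs the substituted nitrogen N7 with the unsubstituted carbon C1, and the terminal nitrogen N3 with C2, the carbon that bears the amide group. C1-C2 drops to a single bond, and N7-N5 drops to a single bond. In the ring, N5 and N3 share a double bond, C2 is a stereocentre as drawn, and no atom keeps a formal charge. The ester group and the amide group stay outside the ring as substituents, on the methylene group at N7 and on C2.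

As drawn, from left to right, this step is a 1,3-dipolar cycloaddition of an azide to an alkene.

For the energies along this path, energies are given in electronic energy at B3LYP-D3(BJ)/def2-SVP in the gas phase and a barrier is counted from the complex of the two partners, unless something else is named. For the bonds, by bond order is meant the Wiberg bond order in the IAO basis, by charge the IAO charge. The pairs to look at are N7-C1 and N3-C2: at 1% of the stretch of the path in which the bonds change, the electronic energy at B3LYP-D3(BJ)/def2-SVP in the gas phase is 5.1 kcal/mol above the complex of the two partners, with N7-C1 at 2.54 Å (bond order 0.06), N3-C2 at 2.73 Å (0.04).

Where does the transition state lie? The transition state comes at 45% of the stretch of the path in which the bonds change. How high does it stand? The transition state carries a 15.1 kcal/mol barrier in electronic energy above the complex of the two partners at B3LYP-D3(BJ)/def2-SVP in the gas phase, beside an 18.4 kcal/mol barrier in electronic energy above the complex of the two partners at ωB97M-V/def2-TZVP//B3LYP-D3(BJ)/def2-SVP in the gas phase. How far have the two new bonds come at that point? The two forming bonds have made 36% of their change in bond order at the transition state, on average: by that measure (under 40% early, over 60% late) it is early; where it lies on the way, in per cent of the stretch, is another measure. Along the path the bonds change in one stage.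

Back at the pairs N7-C1 and N3-C2, at 76% of the stretch of the path in which the bonds change, the electronic energy at B3LYP-D3(BJ)/def2-SVP in the gas phase is 0.4 kcal/mol above the complex of the two partners, with N7-C1 at 1.67 Å (bond order 0.81), N3-C2 at 1.94 Å (0.68). At 76% of that stretch the path is not yet at its end: the energy there lies 24.7 kcal/mol above the minimum at the product end of the path. The step has a reaction energy of -24.3 kcal/mol in electronic energy between the minima at the two ends of the path at B3LYP-D3(BJ)/def2-SVP in the gas phase.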